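What is the barrier of this step, and in which kinds of energy can it be quoted?

In the step `C[Si](C)(C)[N:9]=[N+:6]=[N-:3].C=CC[CH:8]=[CH2:2]>>C=CC[C@@H:8]1[N:9]([Si](C)(C)C)[N:6]=[N:3][CH2:2]1`, a trimethylsilyl group sits on N9 at one end of the azide chain, and N3 at the other end bears no substituent. On the alkene side, C2 is a bare methylene end, while C8 bears a short chain that ends in a second, remote vinyl group. The step drawn here, read from left to right, is a 1,3-dipolar cycloaddition of an azide to an alkene. N9-C8 and N3-C2 form in the same step and close a ring of five atoms. C8-C2 drops to a single bond, and so does N9-N6.

The forecaster reasoned that the terminal alkene was a weak dipolarophile with neither strongly donating nor accepting groups. It reasoned that the remote vinyl group would change the electronics little. The forecaster argued that the distortion of the azide and of the alkene carbons would govern the barrier. It thought that the silyl group raised the highest occupied orbital of the azide, and it expected the barrier to lie somewhat under that of an alkyl azide. On the energy of the whole step, the forecaster reasoned that two pi bonds were traded for two new single bonds at some cost to the azide. It expected a moderate release of energy, and it assumed that the silyl group would help to stabilise the new ring.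

Now the calculation. Energies are given in electronic energy at ωB97M-V/def2-TZVP//B3LYP-D3(BJ)/def2-SVP in the gas phase and a barrier is counted from the separated molecules, unless something else is named. The saddle point lies at a barrier that comes to 22.3 kcal/mol in electronic energy above the separated molecules at ωB97M-V/def2-TZVP//B3LYP-D3(BJ)/def2-SVP in the gas phase. The blind forecast of 22.0 kcal/mol for the barrier in electronic energy above the separated molecules at ωB97M-V/def2-TZVP//B3LYP-D3(BJ)/def2-SVP in the gas phase turned out 0.3 kcal/mol too low, which counts as a hit.

Including zero-point energy yields a barrier that comes to 23.4 kcal/mol in electronic energy with zero-point energy above the separated molecules at ωB97M-V/def2-TZVP//B3LYP-D3(BJ)/def2-SVP in the gas phase. The thermal correction to the enthalpy leads to a barrier that comes to 22.8 kcal/mol in enthalpy above the separated molecules at ωB97M-V/def2-TZVP//B3LYP-D3(BJ)/def2-SVP in the gas phase. Next comes a barrier that comes to 36.0 kcal/mol in free energy (harmonic, 1 atm) above the separated molecules at ωB97M-V/def2-TZVP//B3LYP-D3(BJ)/def2-SVP in the gas phase.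

Grimme's treatment of low modes places the entropy of each vibration between that of a harmonic oscillator and that of a free rotor, the softer the vibration the closer to the rotor, while zero-point energy and enthalpy stay harmonic. This treatment yields a barrier that comes to 36.7 kcal/mol in free energy (low modes after Grimme, 1 atm) above the separated molecules at ωB97M-V/def2-TZVP//B3LYP-D3(BJ)/def2-SVP in the gas phase.

The molar standard state gives a barrier that comes to 34.1 kcal/mol in free energy (harmonic, 1 M) above the separated molecules at ωB97M-V/def2-TZVP//B3LYP-D3(BJ)/def2-SVP in the gas phase. Its counterpart with Grimme's low modes is a barrier that comes to 34.8 kcal/mol in free energy (low modes after Grimme, 1 M) above the separated molecules at ωB97M-V/def2-TZVP//B3LYP-D3(BJ)/def2-SVP in the gas phase.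

The step leads on to its product. The geometry level gives a reaction energy that comes to -17.0 kcal/mol in electronic energy between the minima at the two ends of the path at B3LYP-D3(BJ)/def2-SVP in the gas phase. The path ends with a reaction energy that comes to -21.3 kcal/mol in electronic energy between the minima at the two ends of the path at ωB97M-V/def2-TZVP//B3LYP-D3(BJ)/def2-SVP in the gas phase. The separate molecules give a reaction energy that comes to -25.7 kcal/mol in electronic energy between the separate, relaxed molecules of the two sides at ωB97M-V/def2-TZVP//B3LYP-D3(BJ)/def2-SVP in the gas phase. As for the energy of the whole step, the blind forecast of -21.0 kcal/mol for the reaction energy in electronic energy between the separate, relaxed molecules of the two sides at ωB97M-V/def2-TZVP//B3LYP-D3(BJ)/def2-SVP in the gas phase turned out 4.7 kcal/mol too high.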